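Let us write the step on the board as drawn: `Fc1ccccc1-c1cc[n:5]cc1.C[C:3](=[O:7])[O:6][OH:1]>>Fc1ccccc1-c1cc[n+:5]([O-:1])cc1.C[C:3]([OH:7])=[O:6]`. The forecaster reasoned that the lone pair on N5 would attack the terminal peroxide oxygen O1 along the axis of the weak O1-O6 bond. As drawn, from left to right, this step is an oxidation of a pyridine at nitrogen to its N-oxide by a peracid. Partner A is `Fc1ccccc1-c1cc[n:5]cc1`, which bears N5, and partner B is `C[C:3](=[O:7])[O:6][OH:1]`, which bears O1, C3, O6, O7 and H1.

Let us read the drawing slowly, atom by atom. In partner A the ring nitrogen N5 stands opposite the carbon that carries the second ring, and that second ring bears a fluorine next to the link between the rings. In partner B, O1 carries H1 and is joined to O6; O6 is joined to C3, and C3 also carries O7 and a methyl group. Going across the arrow, N5-O1 forms and H1-O7 forms, while O1-H1 breaks and O1-O6 breaks. As drawn, O6-C3 rises to a double bond and C3-O7 drops to a single bond.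

What did the forecaster make of these structures? The forecaster pictured the stretching of O1-O6 and the approach of N5 to O1 as the leading motions. It reasoned that the proton shift from O1 to O7 would lag and would be largely completed past the transition state. The forecaster expected O1-H1 to be only slightly stretched at the transition state. O1-O6 should be well extended, and it should still be some way from broken. The forecaster concluded that the transition state would be central overall. On the energy side, the aryl group would be twisted and mildly withdrawing, and it would take a little from the nucleophilicity of N5. The methyl group on C3 should be a weak donor, and it should leave the peracid somewhat less reactive. The forecaster judged that the step would still be facile from the complex of the two partners.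

Now we turn to the calculation, and we begin with the geometry. The path has a single stage. We start with the bond that the peroxide gives up. The calculation opens with an O1-O6 distance of 1.43 Å at the reactant end of the path. The optimised saddle point has an O1-O6 distance of 1.89 Å at the transition state. The forecast of 1.90 Å for O1-O6 came out 0.01 Å too long, which counts as a hit.

Next on the board comes the bond that holds the proton. Here the path opens with an O1-H1 distance of 1.01 Å at the reactant end of the path. The saddle point has an O1-H1 distance of 1.02 Å at the transition state. The forecast of 1.04 Å for O1-H1 came out 0.02 Å too long, which counts as a hit.

Now we look at the two bonds being made. The saddle point shows an N5-O1 distance of 1.81 Å, with an H1-O7 distance of 1.59 Å beside it. The other side of the path has an N5-O1 distance of 1.29 Å at the product end of the path and an H1-O7 distance of 1.01 Å.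

How far has each bond travelled? For that we take a second ruler: by bond order is meant the Wiberg bond order in the IAO basis, by charge the IAO charge, at B3LYP-D3(BJ)/def2-SVP. On the forming side the saddle point has a bond order of 0.49 for N5-O1 at the transition state and a bond order of 0.17 for H1-O7. On the breaking side it has a bond order of 0.69 for O1-H1 and a bond order of 0.45 for O1-O6. Around C3 we read a bond order of 1.38 for O6-C3 and a bond order of 1.53 for C3-O7.

Let us put the charges up in pairs. For the ring nitrogen we set -0.24 e on N5 at the reactant end of the path beside -0.04 e on N5 at the transition state. For the oxygen on C3 that leaves the peroxide we set -0.18 e on O6 at the reactant end of the path beside -0.39 e on O6 at the transition state.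

Now we draw the bond orders together as progress. O1-O6 stands at 54% of its change in bond order, and N5-O1 stands at 37% of its change in bond order. H1-O7 stands at 25% of its change in bond order, and O1-H1 stands at 2% of its change in bond order. On average the four forming and breaking bonds stand at 30% of their change in bond order. As to the look of the whole saddle point, the blind forecast that the transition state would be central does not hold: this is an early transition state.

That leaves the energy, and we fix our terms before any figure goes on the board: here the level is ωB97M-V/def2-TZVP//B3LYP-D3(BJ)/def2-SVP in the gas phase, energies are told in electronic energy and a barrier is measured from the complex of the two partners, save where something else is named. The step as a whole comes to a -26.5 kcal/mol reaction energy at ωB97M-V/def2-TZVP//B3LYP-D3(BJ)/def2-SVP in the gas phase, in electronic energy, between the minima at the two ends of the path.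

What does it cost to reach the saddle point? For the split into distortion and interaction, the 1.3 kcal/mol of electronic energy to distort partner A, the 32.3 kcal/mol of electronic energy to distort partner B and the electronic interaction energy of -21.5 kcal/mol between them add up to the barrier of 12.1 kcal/mol in electronic energy above the separated molecules at B3LYP-D3(BJ)/def2-SVP in the gas phase. Beside it we set a barrier of 25.7 kcal/mol at B3LYP-D3(BJ)/def2-SVP in the gas phase, in electronic energy, above the complex of the two partners. One caution: in a basis of this size each partner borrows the other's basis functions once the two are close, which lowers the complex and the transition state by a few kcal/mol against the separated molecules (basis-set superposition). At B3LYP-D3(BJ)/def2-SVP, in electronic energy, the SMD (solvation model based on density) continuum model of toluene in place of the gas phase lowers the barrier, counted from the separated molecules, by 2.0 kcal/mol. At B3LYP-D3(BJ)/def2-SVP, in electronic energy, the SMD (solvation model based on density) continuum model of acetonitrile in place of the gas phase lowers the barrier, counted from the separated molecules, by 3.4 kcal/mol.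

Finally the calculation arrives at a barrier of 31.3 kcal/mol at ωB97M-V/def2-TZVP//B3LYP-D3(BJ)/def2-SVP in the gas phase, in electronic energy, above the complex of the two partners. The blind forecast of 13.0 kcal/mol for the barrier in electronic energy above the complex of the two partners at ωB97M-V/def2-TZVP//B3LYP-D3(BJ)/def2-SVP in the gas phase came out 18.3 kcal/mol too low.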